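I start with the bonds in `CC(C)C[C:5]#[CH:2].Cl[B:8](Cl)[Cl:9]>>CC(C)C/[C:5](=[CH:2]/[Cl:9])[B:8](Cl)Cl`. C5-B8 forms. C2-Cl9 forms. B8-Cl9 breaks. The link between C5 and C2 is drawn triple on the left and double on the right. C5 carries the branched chain and C2 carries the hydrogen. Boron keeps two chlorines in the product, and the third ends up on C2.

As drawn, from left to right, this step is a haloboration of an alkyne, boron and the halogen adding to one side over four centres.

I have the drawn structures and nothing else yet, so I write down what is open. How high is the saddle point that lies between these two molecules and the product? Is that one number, or does it depend on the method I ask? How far does a continuum of solvent move it? And where does the step end?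

Before I quote any energy, I fix the convention: the level is ωB97M-V/def2-TZVP//B3LYP-D3(BJ)/def2-SVP in the gas phase, the energies are given in electronic energy and a barrier is counted from the separated molecules, unless something else is named. On that footing, the saddle point carries a barrier of 17.3 kcal/mol at ωB97M-V/def2-TZVP//B3LYP-D3(BJ)/def2-SVP in the gas phase, in electronic energy, above the separated molecules.

Now I keep the geometries and change only the method. One set of structures, the saddle point and the minima on both sides as optimised at B3LYP-D3(BJ)/def2-SVP, gives a barrier in electronic energy above the separated molecules in the gas phase of 13.3 kcal/mol at B3LYP-D3(BJ)/def2-SVP, 17.8 kcal/mol at M06-2X/6-311+G(d,p), 16.1 kcal/mol at M06-2X/6-31G(d), 13.5 kcal/mol at PBE0-D3(BJ)/def2-TZVP and 17.3 kcal/mol at ωB97M-V/def2-TZVP. Next I hold the values against the method that produced the geometries. I begin with the larger basis set of one functional. With B3LYP-D3(BJ)/def2-SVP as the reference, M06-2X/6-311+G(d,p)//B3LYP-D3(BJ)/def2-SVP gives a barrier, counted from the separated molecules, that is 4.5 kcal/mol higher, in electronic energy in the gas phase. Same functional, other basis set: with B3LYP-D3(BJ)/def2-SVP as the reference, M06-2X/6-31G(d)//B3LYP-D3(BJ)/def2-SVP gives a barrier, counted from the separated molecules, that is 2.8 kcal/mol higher, in electronic energy in the gas phase. Then I take the remaining comparison: with B3LYP-D3(BJ)/def2-SVP as the reference, PBE0-D3(BJ)/def2-TZVP//B3LYP-D3(BJ)/def2-SVP moves the barrier, counted from the separated molecules, by no more than 0.2 kcal/mol, in electronic energy in the gas phase: the two values count as about the same.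

Solvent comes last. I have two solvents and two continuum models, so I walk through four cases. For the one solvent, going from the gas phase to a conductor-like polarizable continuum model of acetonitrile at B3LYP-D3(BJ)/def2-SVP, in electronic energy, lowers the barrier, counted from the separated molecules, by 3.8 kcal/mol. With its second model, going from the gas phase to the SMD (solvation model based on density) continuum model of acetonitrile at B3LYP-D3(BJ)/def2-SVP, in electronic energy, lowers the barrier, counted from the separated molecules, by 4.0 kcal/mol. For the other solvent, going from the gas phase to a conductor-like polarizable continuum model of toluene at B3LYP-D3(BJ)/def2-SVP, in electronic energy, lowers the barrier, counted from the separated molecules, by 2.0 kcal/mol. With its second model, going from the gas phase to the SMD (solvation model based on density) continuum model of toluene at B3LYP-D3(BJ)/def2-SVP, in electronic energy, lowers the barrier, counted from the separated molecules, by 1.7 kcal/mol.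

That leaves the question of where the step leads. The path ends with a -6.1 kcal/mol reaction energy at ωB97M-V/def2-TZVP//B3LYP-D3(BJ)/def2-SVP in the gas phase, in electronic energy, between the minima at the two ends of the path. I also have a -7.4 kcal/mol reaction energy at B3LYP-D3(BJ)/def2-SVP in the gas phase, in electronic energy, between the minima at the two ends of the path.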